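`C=[C:8]([CH:7]=O)[CH2:1][NH:9]C`

What has to happen to the bonds of this one molecule when it comes apart into two, and where does the barrier of the step stand among steps of its class?

The bond to be made is N9-C7 and the bonds to be broken are C8-C7 and C1-N9, in the reaction `C=[C:8]([CH:7]=O)[CH2:1][NH:9]C>>C=[C:8]=[CH2:1].C[NH:9][CH:7]=O`. In this step a carbon-nitrogen bond forms, a carbon-carbon bond breaks, a carbon-nitrogen bond breaks and a carbon-carbon single bond becomes a double bond; the steps of its class, steps that start from one molecule, taken from two public data sets and computed anew, all share this pattern of bonds between the same elements. The sorting looks at the changing bonds and at which of them share an atom, at nothing beyond in the molecule; the members hold up to 10 non-hydrogen atoms.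

The reactant is an open-chain secondary amine that also carries an aldehyde group. C8 is an alkene carbon: it holds a terminal methylene group by a double bond, and the aldehyde carbon C7 and the methylene carbon C1 by single bonds. C7 bears one hydrogen and the doubly bonded oxygen. C1 bears two hydrogens and N9, and N9 bears one hydrogen and a methyl group. N9 and C7 stand three bonds apart along the chain, through C1 and C8. At the saddle point the reacting atoms C1, C8, C7 and N9 form a ring of four atoms. New in the products are the N9-C7 bond of a formamide, where C7 now bears hydrogen, oxygen and N9, and the C1-C8 double bond of allene, where C8 is the central carbon between two double bonds and C1 is a methylene end.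

Counted from the minimum at the reactant end of the path: electronic energies, gas phase, geometries from B3LYP-D3(BJ)/def2-SVP throughout. This step's barrier is 70.0 kcal/mol at B3LYP/def2-SVP and 69.1 kcal/mol at B3LYP-D3(BJ)/def2-SVP: it moves by -0.9 kcal/mol. That move has a median of -0.5 kcal/mol in its class (419 steps computed alike) and runs from -1.5 kcal/mol to +0.1 kcal/mol in eight of ten: this step lies inside that span. A small median move, -0.5 kcal/mol: the allowance is what to mind; what carries over to a next step computed alike is the barrier at B3LYP/def2-SVP plus the class's median, with an allowance of 1.0 kcal/mol, as an estimate of the barrier at B3LYP-D3(BJ)/def2-SVP: it held in eight of ten or more of these steps. With nothing added this step's barriers at B3LYP/def2-SVP and at B3LYP-D3(BJ)/def2-SVP lie 0.9 kcal/mol apart; adding the median gives 69.5 kcal/mol and leaves 0.4 kcal/mol: within the allowance. This step is itself among the 419 steps counted.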